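Student: in what sequence do the bonds change when `[H]/N=C(\C)N/C=C\O` closes to `CC1(N)NC1C=O`, and how high is the climb?

Start with what the drawing shows. In `[H]/[N:2]=[C:9](\C)N/[CH:7]=[CH:4]\[OH:5]`, C9 carries a methyl group, the imine nitrogen N2 and a second nitrogen, and that second nitrogen is bonded to C7. C7 is doubly bonded to C4, and C4 bears the hydroxyl group made of O5 and H5. In the product `C[C:9]1([NH2:2])N[CH:7]1[CH:4]=[O:5]`, C9, the linking nitrogen and C7 make a ring of three atoms. N2 has become an amino group on C9, and C4 with O5 has become an aldehyde group hanging from C7. Reading the two drawings side by side: C9-C7 forms, N2-H5 forms, and O5-H5 breaks. C4-C7 drops to a single bond, C4-O5 rises to a double bond, and C9-N2 drops to a single bond. The reacting atoms H5, O5, C4, C7, C9 and N2 make up a ring of six atoms at the transition state.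

What would one say from the structures alone? The forecaster reasoned that the oxygen lone pair and the neighbouring nitrogen make C7 a nucleophile (a mistake about the nitrogen, which sits on C7 and so donates towards C4 instead), and it reasoned that N2 could take up negative charge. It expected the small ring and the lost conjugation to make the barrier costly. The forecaster thought that the carbon-carbon bond would come first, and that H5 would move across only once charge had gathered on N2. The forecaster concluded that the transition state should be late, and that the path should run in two stages, with ring closure and then the proton relay.

Now walk the computed path. Two conventions are needed for this: the bond orders are of Wiberg's kind, in the IAO basis, and energies are given in electronic energy at B3LYP-D3(BJ)/def2-SVP in the gas phase, unless something else is named, and a barrier is counted from the minimum at the reactant end of the path.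

The place to look at is the top of the profile, and there the thing to check is where H5 stands between O5 and N2 and how close C7 has come to C9. In the calculation, 36% into the stretch of the path in which the bonds change, the electronic energy at B3LYP-D3(BJ)/def2-SVP in the gas phase stands at 32.7 kcal/mol above the minimum at the reactant end of the path; C9-C7 is 2.09 Å long (bond order 0.27), N2-H5 is 1.08 Å long (0.71), O5-H5 is 1.57 Å long (0.18). This is the saddle point itself: the transition state comes at 36% of the stretch of the path in which the bonds change.

That raises the question of how the two events are spaced. For the proton, N2-H5 is half changed at 17% of that stretch. For the ring bond, C9-C7 is half changed at 56% of that stretch. Concerning the sequence, the blind forecast that C9-C7 would change before N2-H5 along the path does not hold: along the path N2-H5 changes before C9-C7. The forecast that the path would run in two stages does not hold: the path has a single stage. As to where the saddle point lies in terms of bond change, the forecast that the transition state would be late holds: judged by how far the bond changes have come, the transition state is late.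

Next, the height. The path's own profile has a 32.7 kcal/mol barrier in electronic energy above the minimum at the reactant end of the path at B3LYP-D3(BJ)/def2-SVP in the gas phase. A single-point energy on the same geometries yields a 31.3 kcal/mol barrier in electronic energy above the minimum at the reactant end of the path at ωB97M-V/def2-TZVP//B3LYP-D3(BJ)/def2-SVP in the gas phase. On the number, the blind forecast of 38.0 kcal/mol for the barrier in electronic energy above the minimum at the reactant end of the path at B3LYP-D3(BJ)/def2-SVP in the gas phase was 5.3 kcal/mol too high.

Finally go to the product end of the stretch and look at the three-membered ring and at the distance of H5 from the oxygen it left. There, 97% into the stretch of the path in which the bonds change, the electronic energy at B3LYP-D3(BJ)/def2-SVP in the gas phase stands at 25.4 kcal/mol above the minimum at the reactant end of the path; C9-C7 is 1.65 Å long (bond order 0.74), N2-H5 is 1.02 Å long (0.86), O5-H5 is 1.95 Å long (0.05).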